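`Br[C:3]#[N+:8][O-:1].C[C:7](C)=[CH:5]C=O>>C[C:7]1(C)[O:1][N:8]=[C:3](Br)[C@H:5]1C=O`

`Br[C:3]#[N+:8][O-:1].C[C:7](C)=[CH:5]c1ccccc1>>C[C:7]1(C)[O:1][N:8]=[C:3](Br)[C@H:5]1c1ccccc1`

Taken from left to right as drawn, the one reaction is a 1,3-dipolar cycloaddition of a nitrile oxide to an alkene and so is the other.

On the left-hand side of both the formyl member and the phenyl member stands the same nitrile oxide, in which C3 carries bromine and is triply bonded to N8, with O1 on N8; N8 bears the positive formal charge and O1 the negative one. The alkene partner of each member has a C5-C7 double bond, with two methyl groups on C7 and one hydrogen on C5. The right-hand side of each reaction is one molecule with a five-membered ring made of O1, N8, C3, C5 and C7. Two new bonds stand there in both members: C3-C5 forms and O1-C7 forms. C5-C7 drops to a single bond. C3-N8 is a double bond on the right-hand side, where the left-hand side has a triple bond, and the formal charges on N8 and O1 are gone. The one group that is changed sits on C5: the formyl member has a formyl group there, the phenyl member a phenyl group. On each side this group is bonded directly to an atom whose bonds change, through the formyl carbon in the one member and through one ring carbon of the phenyl group in the other. On the right-hand side C5 lies in the five-membered ring between C3 and C7, and the changed group stands on it as a substituent outside that ring.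

What is compared throughout is the electronic reaction energy in the gas phase; one definition serves both members: right-hand side less left-hand side, taken between the separate, relaxed molecules of the two sides; structures are not part of the comparison: reactants and products are those optimised at B3LYP-D3(BJ)/def2-SVP for both levels; which member has the lower, that is the more negative, reaction energy is said only for differences above 1.0 kcal/mol.

At M06-2X/def2-TZVP, -51.1 kcal/mol is computed as the reaction energy of the formyl member, -55.5 kcal/mol as that of the phenyl member; the phenyl member's reaction energy is the lower of the two, by 4.4 kcal/mol.

At ωB97M-V/def2-TZVP the formyl member shows a reaction energy of -55.3 kcal/mol, the phenyl member one of -60.8 kcal/mol: the phenyl member is lower in reaction energy by 5.5 kcal/mol.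

Run the phenyl member's reaction forwards and the formyl member's backwards, on paper: the energy of that exchange is the phenyl member's reaction energy less the formyl member's.

The shifts from M06-2X/def2-TZVP to ωB97M-V/def2-TZVP are -4.2 kcal/mol (the formyl member) and -5.3 kcal/mol (the phenyl member); the difference was -4.4 kcal/mol and becomes -5.5 kcal/mol: a change of 1.1 kcal/mol.

The count for this class covers 865 pairs built from 961 reactions: a reaction energy shifts by 4.3 kcal/mol in the median, a difference by 0.3 kcal/mol (sizes only); eight in ten differences change by 0.7 kcal/mol at most; a lower member can be named at M06-2X/def2-TZVP in 595 pairs: at ωB97M-V/def2-TZVP the same member is lower in 561, the other in none, and the call is too close in 34; this pair was itself counted.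

For a pair of the class that was not counted, the difference at ωB97M-V/def2-TZVP can be put equal to the one at M06-2X/def2-TZVP, a rule that is off by 0.7 kcal/mol or less eight times out of ten; in 561 of the 595 ranked pairs the lower member stays the same; one reaction energy alone shifts by 4.3 kcal/mol in the median, at least double the 0.3 kcal/mol of a difference; the accuracy of either level is not what these counts test.

Carried over unchanged, this pair's difference would be off by 1.1 kcal/mol, outside the 0.7 kcal/mol allowed; and the phenyl member keeps the lower reaction energy from M06-2X/def2-TZVP to ωB97M-V/def2-TZVP.

How often such an estimate holds was counted on some computed cases of the class; for further cases it may hold less often.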